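`CC[N+:6](=[CH2:5])[O-:4].O=C(C(F)(F)F)[CH:1]=[CH2:9]`

Here are the bonds you have to make, C5-C9 and O4-C1, in the reaction on the board: `CC[N+:6](=[CH2:5])[O-:4].O=C(C(F)(F)F)[CH:1]=[CH2:9]>>CC[N:6]1[CH2:5][CH2:9][C@H:1](C(=O)C(F)(F)F)[O:4]1`. And what do you have to break? No bond vanishes from the drawing outright. Two double bonds give way: C5-N6 drops to a single bond, and C9-C1 drops to a single bond. N6-O4 is drawn single on both sides of the arrow.

Now take the left side atom by atom. What is the first partner? It is a nitrone: N6 carries an ethyl group and the formal plus charge, C5 is a methylene end double-bonded to N6, and O4 is bonded to N6 and carries the formal minus charge. The chain C5, N6, O4 has its two ends at C5 and O4. What is the second partner? It is a vinyl ketone: C9 is the methylene end, and C1 bears one hydrogen and the ketone carbonyl. That carbonyl carries the trifluoromethyl group, and the whole ketone group appears unchanged on the right side of the arrow.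

Which end meets which? Read the labels: C5, the methylene end of the nitrone, bonds to C9, the methylene end of the alkene, and O4 bonds to C1, the carbon with the ketone. Walk round the ring in the product: N6, C5, C9, C1, O4 and back to N6. That makes five atoms, so the product is a five-membered ring, an isoxazolidine. The formal charges on N6 and O4 are gone from it, the ethyl group stays on N6, and C1 is now a stereocentre, drawn with one defined configuration.

What does the saddle point look like? The calculation has the reacting atoms in a ring of five atoms at the transition state, endo and with the ketone carbonyl s-cis to the reacting C9-C1 double bond. C5-C9 and O4-C1 form in the same step. How high is the barrier of that step?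

Each number in a solvent rests on single points at the gas-phase geometries, in electronic energy at B3LYP-D3(BJ)/def2-SVP, and is set against the gas phase; the barrier is counted from the complex of the two partners; up to 0.5 kcal/mol counts as about the same. The calculation finds a barrier of 9.8 kcal/mol in the gas phase. In acetonitrile the conductor-like model lowers the barrier by 1.2 kcal/mol and SMD lowers it by 2.0 kcal/mol. In toluene the conductor-like model lowers the barrier by 0.7 kcal/mol and SMD lowers it by 1.3 kcal/mol. Acetonitrile and toluene leave the barrier about where the other does, 0.5 kcal/mol apart, both in the conductor-like model. The charges are IAO charges. The labelled atoms are C1, O4, C5, N6 and C9 as drawn, and the bonds that change at them are C5-C9, O4-C1, C5-N6, C9-C1 and N6-O4, though the last is drawn single on both sides and changes only in its computed bond order. Signs aside, the labelled atoms bear 0.20 e less charge at the transition state than at the reactant end of the path. Take 100 steps computed alike whose labelled atoms bear over 0.10 e less charge, signs aside, at the transition state: acetonitrile in the conductor-like model lowers the barrier in 31 of them, leaves it about the same in 36 and raises it in 33; this step is among the 31 with the lower barrier; in SMD acetonitrile lowers this step's barrier.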